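`CN1[CH2:1][CH:6]=[C:3](Cc2ccccc2)[CH2:4]1`

Which of the bonds H1-H4, H1-C1 and C4-H4 are made, and which are broken, in `CN1[CH2:1][CH:6]=[C:3](Cc2ccccc2)[CH2:4]1>>Cn1[cH:1][cH:6][c:3](Cc2ccccc2)[cH:4]1.[H][H]`?

The step drawn here, read from left to right, is a loss of dihydrogen from a five-membered ring (a 1,4-elimination across the ring).

What stands on the left? One molecule, `CN1[CH2:1][CH:6]=[C:3](Cc2ccccc2)[CH2:4]1`, a pyrroline ring with a methyl group on its nitrogen. The ring has one double bond, C6-C3, and C1 and C4 are its two methylene carbons.

What stands on the right? Two molecules. One is `Cn1ccc(Cc2ccccc2)c1`, a pyrrole ring. The other is dihydrogen, `[H][H]`, the whole of which comes from the two methylene carbons of the ring.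

Which bonds are gone and which are new? H1-C1 breaks and C4-H4 breaks, and the new bond H1-H4 joins the two hydrogens that have left the ring. Inside the ring, read in the alternating drawing of the pyrrole, C6-C3 drops to a single bond. C1-C6 rises to a double bond, and C3-C4 rises to a double bond.

What sits at the reacting atoms? C1 and C4 each hold a second hydrogen, and the ring nitrogen stands between them. A benzyl group stands on C3, the ring neighbour of C4. The ring neighbour of C1 is C6, which carries a hydrogen.

Energies, geometries and harmonic frequencies alike come from B3LYP-D3(BJ)/def2-SVP, gas phase; a reaction energy here is the product side's energy less the reactant side's, taken between the separate, relaxed molecules of the two sides; in this class one molecule becomes two.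

This step's reaction energy is 5.9 kcal/mol in electronic energy and -1.8 kcal/mol with zero-point energy: a correction of -7.7 kcal/mol.

The correction is a change in zero-point energy, the energy that every vibration keeps even at absolute zero: two molecules made from one have fewer vibrations together than the one had.

Over 8,144 computed steps of every class in which one molecule becomes two (up to 24 non-hydrogen atoms), -3.8 kcal/mol is the median correction, and from -5.0 kcal/mol to -2.4 kcal/mol lie four in five; where no class is known, take 3.8 kcal/mol off the electronic reaction energy and keep a margin of 1.4 kcal/mol.

Within the class, over 210 counted steps, the correction has its median at -7.7 kcal/mol; -8.9 kcal/mol to -7.6 kcal/mol holds four of five; this step lies inside that range.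

The finer rule puts the reaction energy with zero-point energy of a further step of the class at its electronic reaction energy less 7.7 kcal/mol, margin 1.2 kcal/mol, as far as that range reaches from the median; what the margin covers is the correction's spread, not the error of a reaction energy.

The coarser rule, worked on this step, gives 2.1 kcal/mol where the calculation has -1.8 kcal/mol: 3.9 kcal/mol apart, outside the coarser rule's margin of 1.4 kcal/mol.

With the class's median, 5.9 kcal/mol less 7.7 kcal/mol, the estimate for this step, -1.8 kcal/mol, meets the computed value to the tenth; of the two the class's rule lands nearer.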